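In `C[C-:1](C)[N+:7]#[CH:8]`, two methyl groups sit on C1, the carbon with the formal negative charge, and C1 is bonded to N7, the nitrogen with the formal positive charge. C8, at the other end of this chain of three atoms, bears a single hydrogen and is joined to N7 by a triple bond. In `CN(C)[C:3]#[N:5]`, a nitrogen with two methyl groups sits on C3, and C3 is joined to N5 by a triple bond. N5 carries no substituent. The reaction as drawn is `C[C-:1](C)[N+:7]#[CH:8].CN(C)[C:3]#[N:5]>>CN(C)[C:3]1=[N:5][C:1](C)(C)[N:7]=[CH:8]1`. The step drawn here, read from left to right, is a 1,3-dipolar cycloaddition of a nitrile ylide to a cyano group.

Two bonds form in it, C8-C3 and C1-N5, and a five-membered ring closes from C1, N7, C8, C3 and N5. In the drawn product, C3 is double-bonded to N5 and still carries its amino nitrogen, N7 is double-bonded to C8, and C1, with both methyl groups, stands between the two ring nitrogens.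

How high is the barrier on the way to this ring, and what reaction energy goes with it? How far do these numbers differ from one level to another? The saddle point and the minima on both sides were optimised at B3LYP-D3(BJ)/def2-SVP, and each other level discussed here is a single point on those optimised structures. Unless something else is named, barriers are counted from the separated molecules and given in electronic energy, in the gas phase, at B3LYP-D3(BJ)/def2-SVP.

The level of the optimisation itself yields a 4.1 kcal/mol barrier at B3LYP-D3(BJ)/def2-SVP in the gas phase, in electronic energy, above the separated molecules. For the step as a whole, it yields a -69.9 kcal/mol reaction energy at B3LYP-D3(BJ)/def2-SVP in the gas phase, in electronic energy, between the separate, relaxed molecules of the two sides.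

Next comes M06-2X/6-311+G(d,p), applied as a single point. This calculation yields a 4.6 kcal/mol barrier at M06-2X/6-311+G(d,p)//B3LYP-D3(BJ)/def2-SVP in the gas phase, in electronic energy, above the separated molecules. The step then carries a -71.0 kcal/mol reaction energy at M06-2X/6-311+G(d,p)//B3LYP-D3(BJ)/def2-SVP in the gas phase, in electronic energy, between the separate, relaxed molecules of the two sides. How large is the shift in the barrier? Here, in electronic energy in the gas phase, the change from B3LYP-D3(BJ)/def2-SVP to M06-2X/6-311+G(d,p)//B3LYP-D3(BJ)/def2-SVP moves the barrier, counted from the separated molecules, by 0.5 kcal/mol: the two values count as about the same.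

The remaining single point uses ωB97M-V/def2-TZVP. It yields a 4.7 kcal/mol barrier at ωB97M-V/def2-TZVP//B3LYP-D3(BJ)/def2-SVP in the gas phase, in electronic energy, above the separated molecules. For the step as a whole, the same calculation has a -73.2 kcal/mol reaction energy at ωB97M-V/def2-TZVP//B3LYP-D3(BJ)/def2-SVP in the gas phase, in electronic energy, between the separate, relaxed molecules of the two sides. The corresponding shift can now be stated as well: in electronic energy in the gas phase, the change from B3LYP-D3(BJ)/def2-SVP to ωB97M-V/def2-TZVP//B3LYP-D3(BJ)/def2-SVP moves the barrier, counted from the separated molecules, by 0.6 kcal/mol: the two values count as about the same.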